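The question: how high is the barrier of the step `Cn1cc[n:1]c1.C1CC[CH:5]([Cl:7])CC1>>Cn1cc[n+:1]([CH:5]2CCCCC2)c1.[Cl-:7]`, and what does the number quoted for it depend on?

N1 is the ring nitrogen of the imidazole that bears no substituent, with a ring carbon on either side, and the methyl group sits on the other ring nitrogen. C5 is a carbon of the six-membered ring of chlorocyclohexane; it carries Cl7 and one hydrogen, and a methylene group stands on each side of it. N1-C5 forms and C5-Cl7 breaks, so two neutral molecules give a cation and a chloride anion.

As drawn, from left to right, this step is a Menshutkin-type alkylation of an azine or azole at nitrogen by an alkyl halide.

The forecaster judged the azole nitrogen to be only modestly basic. The forecaster reasoned that attack at a secondary carbon between two ring methylene groups should be harder than at a methyl or primary halide. It thought that flattening C5 at the transition state would be awkward within the ring. Chloride was thought to be only a moderate leaving group. The forecaster concluded that the barrier should stand clearly above that of methylating the same imidazole.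

For the reaction energy, the ion pair would be only modestly stabilised in the continuum relative to the neutral reactants. The forecaster thought that a nitrogen-carbon bond at a secondary carbon would be weaker than at a primary one. It reasoned that this bond would only partly repay the loss of the strong carbon-chlorine bond. The forecaster concluded that the step should be close to thermoneutral and slightly uphill.

Now the calculation comes in. Unless something else is named, barriers are counted from the separated molecules and given in electronic energy, in a conductor-like polarizable continuum model of acetonitrile, at ωB97M-V/def2-TZVP//B3LYP-D3(BJ)/ma-def2-SVP (with p functions on hydrogen); the geometries were optimised in that medium too. The saddle point comes out with a barrier of 23.9 kcal/mol at ωB97M-V/def2-TZVP//B3LYP-D3(BJ)/ma-def2-SVP (with p functions on hydrogen) in a conductor-like polarizable continuum model of acetonitrile, in electronic energy, above the separated molecules. The blind forecast of 29.0 kcal/mol for the barrier in electronic energy above the separated molecules at ωB97M-V/def2-TZVP//B3LYP-D3(BJ)/ma-def2-SVP (with p functions on hydrogen) in a conductor-like polarizable continuum model of acetonitrile proved 5.1 kcal/mol too high.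

A second starting point lies at the reactant end of the path, where the two partners form a complex. Counting from that minimum gives a barrier of 25.7 kcal/mol at ωB97M-V/def2-TZVP//B3LYP-D3(BJ)/ma-def2-SVP (with p functions on hydrogen) in a conductor-like polarizable continuum model of acetonitrile, in electronic energy, above the complex of the two partners. The two zeros can also be set side by side at the level of the geometries. Counted from the complex of the two partners the barrier in electronic energy at B3LYP-D3(BJ)/ma-def2-SVP (with p functions on hydrogen) in a conductor-like polarizable continuum model of acetonitrile is 2.1 kcal/mol higher than counted from the separated molecules. One caution: in a basis of this size each partner borrows the other's basis functions once the two are close, which lowers the complex and the transition state by a few kcal/mol against the separated molecules (basis-set superposition).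

The level of theory is the next thing that varies, with the geometries left as they are. On the geometries optimised at B3LYP-D3(BJ)/ma-def2-SVP (with p functions on hydrogen), the saddle point's and those of the minima on both sides, the barrier in electronic energy above the separated molecules in a conductor-like polarizable continuum model of acetonitrile comes to 16.0 kcal/mol at B3LYP-D3(BJ)/ma-def2-SVP (with p functions on hydrogen), 23.8 kcal/mol at PBE0-D3(BJ)/def2-TZVP, 24.0 kcal/mol at ωB97X-D/def2-TZVP and 23.9 kcal/mol at ωB97M-V/def2-TZVP.

The last question is where the step leads. The step has a -15.8 kcal/mol reaction energy at ωB97M-V/def2-TZVP//B3LYP-D3(BJ)/ma-def2-SVP (with p functions on hydrogen) in a conductor-like polarizable continuum model of acetonitrile, in electronic energy, between the separate, relaxed molecules of the two sides. The blind forecast of 3.0 kcal/mol for the reaction energy in electronic energy between the separate, relaxed molecules of the two sides at ωB97M-V/def2-TZVP//B3LYP-D3(BJ)/ma-def2-SVP (with p functions on hydrogen) in a conductor-like polarizable continuum model of acetonitrile proved 18.8 kcal/mol too high. The path has a -21.1 kcal/mol reaction energy at ωB97M-V/def2-TZVP//B3LYP-D3(BJ)/ma-def2-SVP (with p functions on hydrogen) in a conductor-like polarizable continuum model of acetonitrile, in electronic energy, between the minima at the two ends of the path. It also has a -28.9 kcal/mol reaction energy at B3LYP-D3(BJ)/ma-def2-SVP (with p functions on hydrogen) in a conductor-like polarizable continuum model of acetonitrile, in electronic energy, between the minima at the two ends of the path.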